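In the reaction as drawn, `C/[CH:5]=[CH:3]/[CH:9]=[CH:1]/C#N.CCOC(=O)[C:2]#[CH:4]>>CCOC(=O)[C:2]1=[CH:4][C@@H:5](C)[CH:3]=[CH:9][C@H:1]1C#N`, the cyano group sits on C1 at one end of the diene, the methyl group sits on C5 at the other end, and the ester group sits on C2 of the alkyne. C4 carries just a hydrogen. C5-C4 and C1-C2 form as new bonds, so the ester-bearing C2 ends up bonded to the cyano-bearing C1. In the same step C5-C3 and C9-C1 drop to single bonds, C3-C9 rises to a double bond, and the triple bond C4-C2 ends as a double bond. The product holds a ring of six carbons.

The step drawn here, read from left to right, is a Diels-Alder reaction with an alkyne as the dienophile. Turning an acyl group about its bond to the alkyne carbon can give more than one saddle point, and only one of them is given here, so its barrier is not shown to be the lowest; in a check of twelve reactions of ester and ketone alkynes (b3lyp-d3bj with def2-svp, three starts each, one group turned) two or three were found, the next about as high as the lowest on ten.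

The forecaster reasoned that the ester would make the alkyne a reasonable partner. The forecaster argued that the cyano group should work against a diene reacting with such an alkyne. It judged that the methyl group would help only modestly. The forecaster assumed that a linear alkyne must bend on reacting and would therefore be a little more sluggish than a comparable alkene. These points should leave the barrier somewhat above that of a diene with the methyl group alone. For the energy of the whole step, one would expect two pi bonds to be exchanged for two sigma bonds. The forecaster thought that the conjugation of the diene would be lost. It expected more energy to be released than in the alkene case.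

The first question is how high the climb is. To fix terms, unless the sentence names something else, read every energy as electronic energy at ωB97M-V/def2-TZVP on geometries from B3LYP-D3(BJ)/def2-SVP in the gas phase and every barrier as measured from the separated molecules. The calculation finds an 18.7 kcal/mol barrier above the separated molecules, in electronic energy at ωB97M-V/def2-TZVP//B3LYP-D3(BJ)/def2-SVP in the gas phase. The blind forecast of 22.0 kcal/mol for the barrier in electronic energy above the separated molecules at ωB97M-V/def2-TZVP//B3LYP-D3(BJ)/def2-SVP in the gas phase turned out 3.3 kcal/mol too high.

The same saddle point carries other numbers too, one for each kind of energy, so it pays to know which one is being quoted. Zero-point energy is the vibrational energy that a molecule keeps even at absolute zero. With it included, the climb comes out as a 19.8 kcal/mol barrier above the separated molecules, in electronic energy with zero-point energy at ωB97M-V/def2-TZVP//B3LYP-D3(BJ)/def2-SVP in the gas phase. Next in line stands a 19.2 kcal/mol barrier above the separated molecules, in enthalpy at ωB97M-V/def2-TZVP//B3LYP-D3(BJ)/def2-SVP in the gas phase. Moving on to free energy, the calculation has a 33.1 kcal/mol barrier above the separated molecules, in free energy (harmonic, 1 atm) at ωB97M-V/def2-TZVP//B3LYP-D3(BJ)/def2-SVP in the gas phase. Handling the low modes differently gives a 33.8 kcal/mol barrier above the separated molecules, in free energy (low modes after Grimme, 1 atm) at ωB97M-V/def2-TZVP//B3LYP-D3(BJ)/def2-SVP in the gas phase. A change of standard state then brings a 31.2 kcal/mol barrier above the separated molecules, in free energy (harmonic, 1 M) at ωB97M-V/def2-TZVP//B3LYP-D3(BJ)/def2-SVP in the gas phase. The last entry of this kind, with both choices made, is a 31.9 kcal/mol barrier above the separated molecules, in free energy (low modes after Grimme, 1 M) at ωB97M-V/def2-TZVP//B3LYP-D3(BJ)/def2-SVP in the gas phase.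

The geometries can also stay put while the method changes. Here, with the saddle point and the minima on both sides kept as optimised at B3LYP-D3(BJ)/def2-SVP, the barrier in electronic energy above the separated molecules in the gas phase comes to 12.6 kcal/mol at B3LYP-D3(BJ)/def2-SVP, 15.5 kcal/mol at M06-2X/6-31G(d), 11.1 kcal/mol at PBE0-D3(BJ)/def2-SVP and 18.7 kcal/mol at ωB97M-V/def2-TZVP. Two of these can be read directly against the method that made the geometries. With B3LYP-D3(BJ)/def2-SVP as the reference, M06-2X/6-31G(d)//B3LYP-D3(BJ)/def2-SVP gives a barrier, counted from the separated molecules, that is 2.9 kcal/mol higher, in electronic energy in the gas phase. Likewise, with B3LYP-D3(BJ)/def2-SVP as the reference, PBE0-D3(BJ)/def2-SVP//B3LYP-D3(BJ)/def2-SVP gives a barrier, counted from the separated molecules, that is 1.5 kcal/mol lower, in electronic energy in the gas phase.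

That leaves the question of where the step leads. The path ends with a -60.9 kcal/mol reaction energy between the minima at the two ends of the path, in electronic energy at ωB97M-V/def2-TZVP//B3LYP-D3(BJ)/def2-SVP in the gas phase. The geometry method itself gives a -59.0 kcal/mol reaction energy between the minima at the two ends of the path, in electronic energy at B3LYP-D3(BJ)/def2-SVP in the gas phase. The relaxed molecules give a -64.2 kcal/mol reaction energy between the separate, relaxed molecules of the two sides, in electronic energy at ωB97M-V/def2-TZVP//B3LYP-D3(BJ)/def2-SVP in the gas phase. The blind forecast of -46.0 kcal/mol for the reaction energy in electronic energy between the separate, relaxed molecules of the two sides at ωB97M-V/def2-TZVP//B3LYP-D3(BJ)/def2-SVP in the gas phase turned out 18.2 kcal/mol too high.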